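Look at the two molecules before anything else. You have `O=c1o[cH:8][cH:5][cH:9][c:2]1Cl`, a six-membered ring that holds a ring oxygen and a carbonyl group, and `CC(C)(C)[C:1]#[CH:6]`, an alkyne. What sits on the reacting atoms? C2 bears the chlorine and is joined to the carbonyl carbon. C8 bears a hydrogen and is joined to the ring oxygen. Between them run C9 and C5, each with a hydrogen. On the alkyne, C1 bears the tert-butyl group and C6 bears only a hydrogen.

Now read the product, `CC(C)(C)[C:1]1=[CH:6][C@@H:8]2OC(=O)[C@@:2]1(Cl)[CH:9]=[CH:5]2`. Which atoms have become neighbours? C2-C1 forms and C8-C6 forms, so the chlorine-bearing carbon ends up next to the carbon with the tert-butyl group. C1-C6, drawn as a triple bond in the alkyne, is drawn as a double bond in the product. In the ring, C2-C9 drops to a single bond and C5-C8 drops to a single bond, while C9-C5 rises to a double bond. The ester bridge stays in place and spans C2 and C8, so the product is bicyclic.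

That is what the drawings tell you. What stays open? How high is the barrier of this step, and how does the number depend on the level at which you ask? What does each level give for the reaction energy?

You need a convention before any energy, and here it is: the level is B3LYP-D3(BJ)/def2-SVP in the gas phase and the energies are given in electronic energy, unless something else is named; a barrier is counted from the separated molecules. The saddle point and the minima on both sides were optimised at that level, and every other level is a single point on those structures.

Start with the barriers. As for the climb, the barrier in electronic energy above the separated molecules in the gas phase, always with the saddle point and the minima on both sides as optimised at B3LYP-D3(BJ)/def2-SVP, comes to 17.6 kcal/mol at B3LYP-D3(BJ)/def2-SVP, 28.5 kcal/mol at B3LYP/6-31G(d), 24.8 kcal/mol at M06-2X/def2-TZVP and 24.4 kcal/mol at ωB97M-V/def2-TZVP.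

Next, the reaction energies, in the same order of levels. The geometry's own level yields a reaction energy in electronic energy between the separate, relaxed molecules of the two sides at B3LYP-D3(BJ)/def2-SVP in the gas phase that comes to -34.0 kcal/mol. Then you have a reaction energy in electronic energy between the separate, relaxed molecules of the two sides at B3LYP/6-31G(d)//B3LYP-D3(BJ)/def2-SVP in the gas phase that comes to -21.5 kcal/mol. After that the calculation finds a reaction energy in electronic energy between the separate, relaxed molecules of the two sides at M06-2X/def2-TZVP//B3LYP-D3(BJ)/def2-SVP in the gas phase that comes to -29.5 kcal/mol. The fourth entry is a reaction energy in electronic energy between the separate, relaxed molecules of the two sides at ωB97M-V/def2-TZVP//B3LYP-D3(BJ)/def2-SVP in the gas phase that comes to -35.0 kcal/mol.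

And how does each barrier stand against that of the geometry's own level? In electronic energy in the gas phase, the change from B3LYP-D3(BJ)/def2-SVP to B3LYP/6-31G(d)//B3LYP-D3(BJ)/def2-SVP raises the barrier, counted from the separated molecules, by 10.9 kcal/mol. In electronic energy in the gas phase, the change from B3LYP-D3(BJ)/def2-SVP to M06-2X/def2-TZVP//B3LYP-D3(BJ)/def2-SVP raises the barrier, counted from the separated molecules, by 7.3 kcal/mol. In electronic energy in the gas phase, the change from B3LYP-D3(BJ)/def2-SVP to ωB97M-V/def2-TZVP//B3LYP-D3(BJ)/def2-SVP raises the barrier, counted from the separated molecules, by 6.8 kcal/mol.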